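A: Begin at the reactant end, with every bond still as drawn. The starting molecule is `Cn1cccc1O`, a five-membered ring with a methyl group on nitrogen and a hydroxyl group on the ring carbon next to it. With the labels on the reacting atoms it is `Cn1c(O)[cH:8][cH:3][cH:5]1`.

B: Place the labels for me.

A: C5 is the ring carbon on the other side of the nitrogen, away from the hydroxyl carbon. C3 is its neighbour and carries H3. C8 sits between C3 and the carbon that bears the hydroxyl group.

B: And the product?

A: The product is `CN1[C+](O)[CH:8]=[C-:3][CH2:5]1`. H3 has moved from C3 to the adjacent C5. So C3-H3 breaks and C5-H3 forms. As drawn, C5 ends with two hydrogens, C3 ends with none and a formal negative charge, and the hydroxyl carbon bears a formal positive charge.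

B: The ring bonds around C3 change as well?

A: In the drawing, C5-C3 drops to a single bond and C3-C8 rises to a double bond. The reacting atoms C3, H3 and C5 make a ring of three atoms at the transition state.

B: Then my questions. Where on the path does the transition state lie? How do the two bonds to H3 stand relative to each other there? How high is the top? Fix the conventions before you answer.

A: On the energies, what follows is electronic energy at B3LYP-D3(BJ)/def2-SVP in the gas phase wherever nothing else is named, with each barrier counted from the minimum at the reactant end of the path. On the bonds, by bond order is meant the Wiberg bond order in the IAO basis, by charge the IAO charge.

B: Start near the reactant end of the stretch. Look at H3 and its distances to the two carbons.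

A: In the calculation, 4% into the stretch of the path in which the bonds change, the electronic energy at B3LYP-D3(BJ)/def2-SVP in the gas phase stands at 40.4 kcal/mol above the minimum at the reactant end of the path; C5-H3 is 1.76 Å long (bond order 0.05), C3-H3 is 1.13 Å long (0.89).

B: Next, the place where H3 stands between the two carbons. Where is the saddle point?

A: According to the calculation, the transition state lies at 53% of the stretch of the path in which the bonds change. At that place, 53% into the stretch of the path in which the bonds change, the electronic energy at B3LYP-D3(BJ)/def2-SVP in the gas phase stands at 70.7 kcal/mol above the minimum at the reactant end of the path; C5-H3 is 1.27 Å long (bond order 0.52), C3-H3 is 1.39 Å long (0.38).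

B: How does the calculation grade that position?

A: Judged by how far the bond changes have come, the transition state is central.

B: And the two bonds to H3 against each other at that point?

A: By the computed bond orders, C3-H3 and C5-H3 are about equally far along at the transition state. As for the shape of the whole route, the path runs in one stage.

B: That leaves the height of the top.

A: For the path itself the calculation gives a barrier of 70.7 kcal/mol in electronic energy above the minimum at the reactant end of the path at B3LYP-D3(BJ)/def2-SVP in the gas phase.

B: And with the second method on the same geometries?

A: There the calculation gives a barrier of 67.5 kcal/mol in electronic energy above the minimum at the reactant end of the path at ωB97M-V/def2-TZVP//B3LYP-D3(BJ)/def2-SVP in the gas phase.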